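In `CC(O)/N=[C:8](\[OH:9])[CH3:2]>>CC(O)N=[C:8]=[O:9].[CH4:2]`, C2-H9 has to be made, and O9-H9 and C2-C8 have to be broken. Steps of two public data sets, computed anew, with the same pattern of forming, breaking and order-changing bonds between the same elements make up its class.

The reactant `[CH3:2]/[C:8]([OH:9])=N/C(C)O` is one neutral open-chain molecule, with no ring and no formal charge on any atom. Its reacting centre is C8, which carries three things: the methyl carbon C2, the oxygen O9 with its hydrogen H9, and a double bond to nitrogen. That nitrogen has one further substituent, a carbon bearing a hydroxyl group, a methyl group and a hydrogen. Nothing on that carbon takes part in the bond changes. C2 starts as a plain methyl group, with three hydrogens of its own and one bond to C8. O9 starts with two single bonds, one to C8 and one to H9.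

H9 is the one hydrogen that changes partner: it leaves O9 and ends up on C2. The C2-C8 bond breaks in the same step, so the methyl carbon parts from C8 and takes H9 with it. C8-O9 rises to a double bond. The double bond between nitrogen and C8 is drawn double on both sides. At the saddle point the reacting atoms C2, H9, O9 and C8 form a ring of four atoms.

One molecule goes in and two come out. One product is methane, `[CH4:2]`, whose new bond is C2-H9. The other is `CC(O)N=[C:8]=[O:9]`, in which C8 bears two neighbours, nitrogen and O9, with a double bond to each, and O9 bears no hydrogen.

Electronic energies in the gas phase, barriers from the minimum at the reactant end of the path; both levels on geometries from B3LYP-D3(BJ)/def2-SVP. Between B3LYP/def2-SVP and B3LYP-D3(BJ)/def2-SVP this step's barrier moves by +0.3 kcal/mol: from 77.7 kcal/mol to 78.0 kcal/mol. Its class, 194 steps computed alike, has a median of 0.0 kcal/mol for that change, with eight of ten from -0.4 kcal/mol to +0.4 kcal/mol: this step lies inside that span. The class's median move, 0.0 kcal/mol, is small: what counts on a next step of this class computed alike is the allowance: the barrier at B3LYP/def2-SVP with the median added came within 0.4 kcal/mol of the barrier at B3LYP-D3(BJ)/def2-SVP in eight of ten or more of these steps. This step's own sum, 77.7 kcal/mol, misses its barrier at B3LYP-D3(BJ)/def2-SVP by 0.3 kcal/mol: within the allowance; with nothing added the two barriers lie 0.3 kcal/mol apart; this step is itself among the 194 steps counted.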